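Which bonds change in the step `C[C:4](C)([CH3:6])[O:2][C:5](=[O:3])N(C1(CN(c2c(F)cc3c(n2)n(C(C)(C)C)cc(c3=O)C(O)=O)C1)C)C>>n1c2n(C(C)(C)C)cc(c(=O)c2cc(c1N1CC(C)(N(C)[C:5]([OH:3])=[O:2])C1)F)C(O)=O.[CH2:6]=[C:4](C)C`, what does its transition state look like, and how high is its barrier?

C5 is a carbonyl carbon: it bears O3, O2 and a nitrogen that carries a methyl group. O2 joins C5 to C4, the central carbon of the tert-butyl group, and C6 is one of the three methyl carbons on C4, with H6 among its hydrogens. The fluorine, the carboxylic acid group and the fused ring system elsewhere in the molecule carry no label.

In kind, the step is a loss of isobutene from a tert-butyl carbamate.

In the reactant H6 is bonded to C6; in the product it is bonded to O3. O3-H6 forms, while O2-C4 and C6-H6 break. C5-O3 becomes a single bond, C5-O2 turns into a double bond and C4-C6 turns into a double bond. The structures leave three questions open. How long are the forming and breaking bonds at the saddle point? What bond orders do they and the bonds around them carry there? What is the barrier, and where does the step finish?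

The two bonds that break measure O2-C4 at 1.46 Å at the start of the path and C6-H6 at 1.09 Å in the path's first minimum. The computed geometry of the saddle point has O3-H6 measuring 1.38 Å and O2-C4 at 2.15 Å and C6-H6 at 1.26 Å in the transition structure. The new bond comes to O3-H6 at 0.98 Å at the end of the path.

In what follows, the bond orders are Wiberg values, computed with GFN2-xTB. Across the three bonds that form or break, the computation finds an O3-H6 bond order of 0.29 at the saddle point, an O2-C4 bond order of 0.23 and a C6-H6 bond order of 0.53. Around the carbonyl carbon, the same structure has a C5-O3 bond order of 1.33 and a C5-O2 bond order of 1.43. For the alkene unit it has a C4-C6 bond order of 1.35.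

Energies and coordinates were computed with a neural network potential named OrbMol v2. The potential approximates ωB97M-V in def2-TZVPD. A small network taught on similar steps at the potential's target DFT level corrected each electronic energy. For the energies, the zero is the starting minimum, with gas-phase free energy (low modes after Grimme, 1 atm and 298 K). The step has to clear a 36.7 kcal/mol barrier. It finishes with an energy change of 8.4 kcal/mol from one end of the path to the other, where the products lie together as one complex. The path was followed from one starting conformer. The thermal terms were taken from the uncorrected potential.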